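`CC/[CH:4]=[N+:6](\C)[CH2-:7].C[C:2](CO)=[CH2:3]`

What happens to the barrier of this ring closure when the hydroxymethyl group on C2 of the alkene is exchanged for a methoxy group?

Let us begin with the structures as drawn. The hydroxymethyl member is `CC/[CH:4]=[N+:6](\C)[CH2-:7].C[C:2](CO)=[CH2:3]>>CC[C@@H:4]1[N:6](C)[CH2:7][CH2:3][C@@:2]1(C)CO`, and the methoxy member is `CC/[CH:4]=[N+:6](\C)[CH2-:7].CO[C:2](C)=[CH2:3]>>CC[C@@H:4]1[N:6](C)[CH2:7][CH2:3][C@@:2]1(C)OC`. Both start from the dipole `[CH2-:7]/[N+:6](C)=[CH:4]/CC`, with N6 as its middle atom and C4 and C7 as its end carbons. C4 carries an ethyl group, and C7 is a bare methylene end. On the alkene, C3 is a bare methylene end, while C2 carries a methyl group and the group that varies. C2 gains a bond, so the change sits directly on a reacting atom. In the methoxy member an oxygen is bonded straight to C2; in the hydroxymethyl member a carbon stands between C2 and the oxygen. C4-C2 and C7-C3 form, and a five-membered ring closes.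

The forecaster reasoned that a dipole with only alkyl groups on it would be rich in electrons. It thought that such a dipole would react best with alkenes that are poor in electrons or neutral. The forecaster expected the oxygen of the methoxy member to push electron density onto C3, the carbon that would have to accept C7. The forecaster expected the carbon spacer to leave the hydroxymethyl alkene a plain alkene with a mildly withdrawing group. It reasoned that the free hydroxyl might also offer a weak contact in the transition state. The forecaster concluded that the hydroxymethyl member would have the lower barrier, and it judged the margin to be clear.

Unless something else is named, an energy here is an electronic energy at ωB97M-V/def2-TZVP on geometries from B3LYP-D3(BJ)/def2-SVP in the gas phase and a barrier is counted from the separated molecules. The blind forecast that the hydroxymethyl member would have the lower barrier holds: the barrier in electronic energy above the separated molecules at ωB97M-V/def2-TZVP//B3LYP-D3(BJ)/def2-SVP in the gas phase for the hydroxymethyl member, -3.0 kcal/mol, is lower than that for the methoxy member, 3.5 kcal/mol. On the size of the gap, the blind forecast of 4.0 kcal/mol for the gap by which the hydroxymethyl member would lie below the other, both barriers taken in electronic energy above the separated molecules at ωB97M-V/def2-TZVP//B3LYP-D3(BJ)/def2-SVP in the gas phase, came out 2.5 kcal/mol too small. Set side by side, the barrier in electronic energy above the separated molecules at ωB97M-V/def2-TZVP//B3LYP-D3(BJ)/def2-SVP in the gas phase of the hydroxymethyl member lies 6.5 kcal/mol below that of the methoxy member.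

Now look at each transition state, where the reacting atoms form a ring of five atoms in an endo arrangement. Endo and exo go by the alkene's methyl group here, and not by the group that is varied. Bond orders are Wiberg bond orders in the IAO basis and charges are IAO charges, at B3LYP-D3(BJ)/def2-SVP. Begin with the two forming bonds, C4-C2 at the carbon that carries the group and C7-C3 at the other end of the alkene. In the calculation, the mean share of their change in bond order that the two forming bonds have made at the transition state of the methoxy member, 27%, is larger than that at the transition state of the hydroxymethyl member, 18%. C7-C3 and C4-C2 are about equally far along at the transition state of the methoxy member, and at the transition state of the hydroxymethyl member, C7-C3 and C4-C2 are about equally far along. The transition state is early in both members.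

The varied group stands on C2. The next thing to look at is the charge on that atom. The charge on C2 at the transition state of the hydroxymethyl member, -0.03 e, is more negative than that at the transition state of the methoxy member, 0.18 e. Next to C2 in the forming ring lies the methylene end of the alkene. The charge on C3 at the transition state of the hydroxymethyl member, -0.33 e, is more positive than that at the transition state of the methoxy member, -0.39 e. The two members are about the same in the charge on C4, the charge on C7 and the synchronicity, all at the transition state.

The step ends at the ring, `CC[C@@H]1N(C)CC[C@@]1(C)CO` for the hydroxymethyl member and `CC[C@@H]1N(C)CC[C@@]1(C)OC` for the methoxy member. The reaction energy in electronic energy between the separate, relaxed molecules of the two sides at ωB97M-V/def2-TZVP//B3LYP-D3(BJ)/def2-SVP in the gas phase for the hydroxymethyl member, -77.1 kcal/mol, is lower than that for the methoxy member, -71.4 kcal/mol. One more pair of barriers remains. The barrier in electronic energy above the separated molecules at B3LYP-D3(BJ)/def2-SVP in the gas phase for the hydroxymethyl member, -5.4 kcal/mol, is lower than that for the methoxy member, 0.3 kcal/mol.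

Does the charge on C3 at the transition state go along with the barrier in this pair?

In this pair the lower barrier in electronic energy above the separated molecules at ωB97M-V/def2-TZVP//B3LYP-D3(BJ)/def2-SVP in the gas phase goes with the less negative charge on C3 at the transition state.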